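I take the drawing as it stands: `O=C(c1c(cccc1)O)N/N=C\c1cc([c:8]([cH:1][c:4]1O)[O:2][CH2:6][CH:5]=[CH2:3])[N+]([O-])=O>>c1(ccccc1C(N/N=C\C1=[C:4]([C@H:1]([C:8](C([N+](=O)[O-])=C1)=[O:2])[CH2:3][CH:5]=[CH2:6])O)=O)O`. Ring carbon C8 carries the allyloxy group through O2. A nitro group stands on the ring carbon next to C8. On the other side of C8 sits C1, which bears a hydrogen. Next to C1 comes C4, with a hydroxy group. The hydrazone side chain stands on the ring carbon beyond C4. In the allyl chain, C6 is bonded to O2, C5 sits in the middle, and C3 is the terminal alkene carbon. In kind, the step is the Claisen rearrangement of an allyl aryl ether.

Now I list the changes. C3-C1 forms and C6-O2 breaks. O2-C8 rises to a double bond. C5-C6 becomes double and C3-C5 becomes single. C8-C1 and C1-C4 drop to single bonds. In the product, C1 carries a hydrogen and the allyl chain. I commit to that list.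

What should the groups do? The forecaster reasoned that the product ring would give up its benzene character, and that this loss should weigh on the barrier. The forecaster thought the nitro group should help the carbon-oxygen bond stretch. It reasoned that the hydroxy group on C4 should push electron density onto C1. The forecaster expected these two groups to ease the barrier slightly against the parent ether. The forecaster expected the nitro group to assist cleavage and leave the breaking carbon-oxygen bond long. It reasoned that the forming carbon-carbon bond should be slightly longer because the ring carbon must give up its benzene character.

Now the transition state. The optimised structure has 2.17 Å for C3-C1 and 2.08 Å for C6-O2 at the transition state. The guess of 2.35 Å for C3-C1 came out 0.18 Å too long. For the breaking bond, the guess of 2.25 Å for C6-O2 lay 0.17 Å too long. For scale, the calculation returns C6-O2 at 1.45 Å at the start of the path and a C3-C1 distance of 1.56 Å in the path's last minimum.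

How much bond do I have there? GFN2-xTB gave the Wiberg bond orders. The saddle point carries a C3-C1 bond order of 0.34 at the transition state and a C6-O2 bond order of 0.31. Around the six reacting atoms I read an O2-C8 bond order of 1.47, a C5-C6 bond order of 1.47 and a C3-C5 bond order of 1.47. The two ring bonds at C1 show a C8-C1 bond order of 1.19 and a C1-C4 bond order of 1.23.

I turn to the energy. The scale is gas-phase electronic energy, from the path's first minimum, unless said otherwise. Behind coordinates and energies stands OrbMol v2 (a neural network potential). The climb comes out as a 35.1 kcal/mol barrier. The blind forecast of 35.0 kcal/mol for the barrier came out 0.1 kcal/mol too low. Where does the product sit? The computation shows an 8.1 kcal/mol reaction energy, between the two end minima. The path was traced from a single starting conformer. The potential imitates ωB97M-V/def2-TZVPD. To match DFT on similar steps, the energy of the saddle point was lowered by three tenths of a kcal/mol.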